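`Cl[c:6]1o[cH:4][cH:8][cH:5]1.CC/[CH:9]=[CH:1]/C=O>>CC[C@H:9]1[C@@H:4]2O[C@@:6](Cl)([CH:5]=[CH:8]2)[C@@H:1]1C=O`

`Cl[c:6]1o[cH:4][cH:8][cH:5]1.CO/[CH:9]=[CH:1]/C=O>>CO[C@H:9]1[C@@H:4]2O[C@@:6](Cl)([CH:5]=[CH:8]2)[C@@H:1]1C=O`

The two reactions drawn here belong to one class: read from left to right, each is a Diels-Alder reaction.

The single change between the two drawings is the group on C9: the ethyl member carries an ethyl group there, and the methoxy member carries a methoxy group, bonded through its oxygen. Everything else in the starting materials is shared. The diene in both reactions is a furan with a chlorine on C6; its ring runs C6, the ring oxygen, C4, C8, C5, with C6-C5 and C8-C4 drawn as double bonds. The partner in each is an open-chain unsaturated aldehyde, whose double bond C1-C9 joins the carbon bearing the formyl group, C1, to the carbon bearing the varied group, C9. Two bonds form in each reaction: C6-C1 and C4-C9. No bond breaks outright. C1-C9, C6-C5 and C8-C4 each drop to a single bond, and C5-C8 rises to a double bond. The varied group sits on a reacting atom: C9 is one end of the new bond C4-C9. Each product is a bridged bicycle: a six-membered carbon ring, C6, C1, C9, C4, C8, C5, with the furan oxygen spanning C4 and C6. The chlorine remains on C6, the formyl group on C1, and the ethyl or methoxy group on C9.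

The zero of both barriers is the separated molecules; both levels use one set of geometries, optimised at B3LYP-D3(BJ)/def2-SVP; electronic energy and the gas phase apply to every barrier here; a gap is called only where it is larger than 1.0 kcal/mol.

At M06-2X/def2-TZVP, the ethyl member has a barrier of 22.4 kcal/mol and the methoxy member one of 29.1 kcal/mol; the ethyl member's is the lower by 6.7 kcal/mol.

At ωB97M-V/def2-TZVP the calculation gives 21.8 kcal/mol for the ethyl member and 28.4 kcal/mol for the methoxy member; the gap is 6.6 kcal/mol, and the lower barrier is the ethyl member's.

With the change of level the ethyl member's barrier moves by -0.6 kcal/mol and the methoxy member's by -0.7 kcal/mol: the gap (the methoxy member's barrier less the ethyl member's) goes from +6.7 kcal/mol to +6.6 kcal/mol and so moves by 0.1 kcal/mol.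

Across 3,577 counted pairs of 3,821 reactions in this class, by size, the median move is 0.8 kcal/mol for a barrier and 0.2 kcal/mol for a gap, and eight gaps of ten move by 0.3 kcal/mol or less; the order that is called at M06-2X/def2-TZVP, in 1,957 pairs, stands at ωB97M-V/def2-TZVP in 1,832, is turned round in none and is too close to call in 125; this pair is one of those counted.

Should a further pair of this class come up, the estimate of the gap at ωB97M-V/def2-TZVP is the gap at M06-2X/def2-TZVP, to within 0.3 kcal/mol in eight cases of ten; a barrier by itself moves by 0.8 kcal/mol in the median, at least twice as far as a gap (0.2 kcal/mol); none of these numbers says how accurate either level is.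

With 0.1 kcal/mol, the move of this pair's gap lies within the allowance of 0.3 kcal/mol; and the order stands: the lower barrier is the ethyl member's at M06-2X/def2-TZVP and at ωB97M-V/def2-TZVP.

How often such an estimate holds was counted on some computed cases of the class; for further cases it may hold less often.

Each member's transition state is the exo one; the endo paths are not compared here.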